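In `O=[C:7]=[C:1](F)F.CC(C)(C(F)(F)F)[C:4]#[CH:6]>>CC(C)(C(F)(F)F)[C:4]1=[CH:6][C:1](F)(F)[C:7]1=O` two bonds have to be made, and neither exists in the reactants: C1-C6 forms between the carbon that bears the two fluorines and the alkyne carbon that bears the hydrogen, and C7-C4 forms between the carbonyl carbon and the alkyne carbon that bears the quaternary centre with its two methyl groups and its trifluoromethyl group. No bond breaks as drawn. C1-C7 drops to a single bond, while the carbon-oxygen bond on C7 stays double. C4-C6 is drawn triple on the left and double on the right. In the product C7 is joined to C1 and C4, and C6 is joined to C1 and C4, so a four-membered ring closes. The step drawn here, read from left to right, is a [2+2] cycloaddition of a ketene with an alkyne to a cyclobutenone.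

The drawing names the bonds and carries no energy. How high does the saddle point of this step stand, and how far does that number differ from one level of theory to the next? What energy separates the two sides? The saddle point and the minima on both sides were optimised at B3LYP-D3(BJ)/def2-SVP, and each of the other levels is a single point on those geometries. Unless something else is named, an energy here is an electronic energy at B3LYP-D3(BJ)/def2-SVP in the gas phase and a barrier is counted from the separated molecules.

The shifts come first. Taking up the dispersion term, at B3LYP-D3(BJ)/def2-SVP, in electronic energy, the D3(BJ) dispersion term lowers the barrier, counted from the separated molecules, by 6.7 kcal/mol. Then, with a change of basis set, set against B3LYP-D3(BJ)/def2-SVP, B3LYP-D3(BJ)/def2-TZVP//B3LYP-D3(BJ)/def2-SVP raises the barrier, counted from the separated molecules, by 3.3 kcal/mol; both barriers are in electronic energy in the gas phase. Finally, with a change of functional and of basis set, set against B3LYP-D3(BJ)/def2-SVP, PBE0-D3(BJ)/def2-TZVP//B3LYP-D3(BJ)/def2-SVP moves the barrier, counted from the separated molecules, by 0.3 kcal/mol: the two values count as about the same; both barriers are in electronic energy in the gas phase.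

Now the barriers themselves, in the same order of levels. The calculation places the saddle point of this step at a barrier that comes to 3.0 kcal/mol above the separated molecules, in electronic energy at B3LYP-D3(BJ)/def2-SVP in the gas phase. The first of the other levels yields a barrier that comes to 9.7 kcal/mol above the separated molecules, in electronic energy at B3LYP/def2-SVP//B3LYP-D3(BJ)/def2-SVP in the gas phase. Next in the sequence stands a barrier that comes to 6.3 kcal/mol above the separated molecules, in electronic energy at B3LYP-D3(BJ)/def2-TZVP//B3LYP-D3(BJ)/def2-SVP in the gas phase. The sequence closes with a barrier that comes to 3.3 kcal/mol above the separated molecules, in electronic energy at PBE0-D3(BJ)/def2-TZVP//B3LYP-D3(BJ)/def2-SVP in the gas phase.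

The energy between the two sides remains, taken through the levels in the same order. The optimised minima give a reaction energy that comes to -75.4 kcal/mol between the separate, relaxed molecules of the two sides, in electronic energy at B3LYP-D3(BJ)/def2-SVP in the gas phase. The first of the other levels yields a reaction energy that comes to -69.9 kcal/mol between the separate, relaxed molecules of the two sides, in electronic energy at B3LYP/def2-SVP//B3LYP-D3(BJ)/def2-SVP in the gas phase. Next stands a reaction energy that comes to -69.0 kcal/mol between the separate, relaxed molecules of the two sides, in electronic energy at B3LYP-D3(BJ)/def2-TZVP//B3LYP-D3(BJ)/def2-SVP in the gas phase. The sequence closes with a reaction energy that comes to -79.4 kcal/mol between the separate, relaxed molecules of the two sides, in electronic energy at PBE0-D3(BJ)/def2-TZVP//B3LYP-D3(BJ)/def2-SVP in the gas phase.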